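`F[C:3]F.C[SiH:4](C)C`

The question is how high the barrier of this step stands, and from which kind of energy and which zero that height is read. The structures come first: C3 carries two fluorine atoms, and Si4 carries three methyl groups and H4. The reaction as drawn is `F[C:3]F.C[SiH:4](C)C>>C[Si:4](C)(C)[CH:3](F)F`. Three bonds change: C3-Si4 forms, C3-H4 forms and Si4-H4 breaks. The fluorine atoms and the methyl groups stay in place on both sides of the drawing. As drawn, from left to right, this step is an insertion of a singlet carbene into the Si-H bond of a hydrosilane.

The forecaster reasoned that fluorine donation would make the empty orbital of C3 less accessible, so that a real barrier should remain. It reasoned that the hydride-like Si4-H4 bond would be a good donor toward C3. It expected the methyl groups on Si4 to raise the hydride character of H4. It also expected the barrier to stand somewhat above that of a more electrophilic carbene. For the overall energy, the forecaster reasoned that a silicon-hydrogen bond would be traded for a strong carbon-hydrogen bond and a new silicon-carbon bond. It expected a net gain in bonding that would make the step downhill.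

Heights need a convention: energies are given in electronic energy at ωB97M-V/def2-TZVP//B3LYP-D3(BJ)/def2-SVP in the gas phase, unless something else is named, and a barrier is counted from the separated molecules. The answer starts from the bare electronic energy, where the calculation gives a barrier of 10.6 kcal/mol in electronic energy above the separated molecules at ωB97M-V/def2-TZVP//B3LYP-D3(BJ)/def2-SVP in the gas phase. The blind forecast of 8.0 kcal/mol for the barrier in electronic energy above the separated molecules at ωB97M-V/def2-TZVP//B3LYP-D3(BJ)/def2-SVP in the gas phase came out 2.6 kcal/mol too low.

The next rung of the ladder brings a barrier of 11.6 kcal/mol in electronic energy with zero-point energy above the separated molecules at ωB97M-V/def2-TZVP//B3LYP-D3(BJ)/def2-SVP in the gas phase. After that stands a barrier of 11.0 kcal/mol in enthalpy above the separated molecules at ωB97M-V/def2-TZVP//B3LYP-D3(BJ)/def2-SVP in the gas phase. The move to free energy yields a barrier of 22.3 kcal/mol in free energy (harmonic, 1 atm) above the separated molecules at ωB97M-V/def2-TZVP//B3LYP-D3(BJ)/def2-SVP in the gas phase. The treatment of low modes is the next choice, and it gives a barrier of 22.6 kcal/mol in free energy (low modes after Grimme, 1 atm) above the separated molecules at ωB97M-V/def2-TZVP//B3LYP-D3(BJ)/def2-SVP in the gas phase.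

A standard state for dissolved species is the fixed reference concentration of each species at which its free energy is quoted. On that reference the harmonic treatment stands at a barrier of 20.4 kcal/mol in free energy (harmonic, 1 M) above the separated molecules at ωB97M-V/def2-TZVP//B3LYP-D3(BJ)/def2-SVP in the gas phase. The final combination yields a barrier of 20.7 kcal/mol in free energy (low modes after Grimme, 1 M) above the separated molecules at ωB97M-V/def2-TZVP//B3LYP-D3(BJ)/def2-SVP in the gas phase.

So far every barrier has had the separated molecules as its zero. The other starting point is the complex of the two partners, the minimum at the reactant end of the path. From there the calculation has a barrier of 12.5 kcal/mol in electronic energy above the complex of the two partners at ωB97M-V/def2-TZVP//B3LYP-D3(BJ)/def2-SVP in the gas phase. The final combination of free energy yields, from this zero, a barrier of 14.8 kcal/mol in free energy (low modes after Grimme, 1 M) above the complex of the two partners at ωB97M-V/def2-TZVP//B3LYP-D3(BJ)/def2-SVP in the gas phase.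

What remains is where the step leads. The path ends with a -57.4 kcal/mol reaction energy in electronic energy between the minima at the two ends of the path at ωB97M-V/def2-TZVP//B3LYP-D3(BJ)/def2-SVP in the gas phase. The same path shows a -59.8 kcal/mol reaction energy in electronic energy between the minima at the two ends of the path at B3LYP-D3(BJ)/def2-SVP in the gas phase. The two sides show a -59.3 kcal/mol reaction energy in electronic energy between the separate, relaxed molecules of the two sides at ωB97M-V/def2-TZVP//B3LYP-D3(BJ)/def2-SVP in the gas phase. The blind forecast of -68.0 kcal/mol for the reaction energy in electronic energy between the separate, relaxed molecules of the two sides at ωB97M-V/def2-TZVP//B3LYP-D3(BJ)/def2-SVP in the gas phase came out 8.7 kcal/mol too low.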